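`COC(=O)[C:1]#[N+:9][N-:8]C.c1ccc([C:3]#[CH:2])nc1`

Bonds to make: C1-C2 and N8-C3, as drawn in `COC(=O)[C:1]#[N+:9][N-:8]C.c1ccc([C:3]#[CH:2])nc1>>COC(=O)[c:1]1[n:9][n:8](C)[c:3](-c2ccccn2)[cH:2]1`. Bonds to break: none. C1, N9 and N8 stay connected as a chain, and C2 stays joined to C3. The step drawn here, read from left to right, is a 1,3-dipolar cycloaddition of a nitrile imine to an alkyne.

Reading the left side. The left-hand molecule holds the chain of C1, N9 and N8. C1 carries the ester group and shares a triple bond with N9. N9 bears the formal plus charge, and N8 bears the formal minus charge along with the methyl group. The other molecule has its triple bond between C2 and C3. C2 is the terminal carbon and holds the hydrogen. C3 holds the pyridine ring, attached through the ring carbon next to the ring nitrogen.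

Now the right side. The drawn product has a new five-membered ring, running C1, N9, N8, C3, C2 and back to C1. The ester group stays on C1, the methyl group on N8, the pyridine ring on C3 and the hydrogen on C2. N8 ends up bonded to N9, C3 and the methyl carbon, and both formal charges are gone.

Conventions for these notes, once. What follows is electronic energy at B3LYP-D3(BJ)/def2-SVP in the gas phase, with each barrier counted from the complex of the two partners, wherever nothing else is named. By bond order is meant the Wiberg bond order in the IAO basis, by charge the IAO charge.

The pair to watch along the path is C1-C2 and N8-C3. The point at 1% of the stretch of the path in which the bonds change has an electronic energy at B3LYP-D3(BJ)/def2-SVP in the gas phase of 5.9 kcal/mol above the complex of the two partners, with 2.51 Å for C1-C2 (bond order 0.09), 2.74 Å for N8-C3 (0.05).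

Where does the transition state lie? The transition state comes at 16% of the stretch of the path in which the bonds change. How high is it? The climb comes out as a barrier that comes to 7.5 kcal/mol in electronic energy above the complex of the two partners at B3LYP-D3(BJ)/def2-SVP in the gas phase. Right beside it stands a barrier that comes to 11.3 kcal/mol in electronic energy above the complex of the two partners at ωB97M-V/def2-TZVP//B3LYP-D3(BJ)/def2-SVP in the gas phase. How far have the two forming bonds come there? The two forming bonds have made 13% of their change in bond order at the transition state, on average: by that measure (under 40% early, over 60% late) it is early; where it lies on the way, in per cent of the stretch, is another measure.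

Do the two new bonds change together or one after the other? Along the path C1-C2 changes before N8-C3. Per bond, C1-C2 has made half of its change by 39% of the stretch of the path in which the bonds change, and N8-C3 has made half of its change by 62% of that stretch. The path has a single stage.

Back to C1-C2 and N8-C3 once more. The point at 77% of the stretch of the path in which the bonds change has an electronic energy at B3LYP-D3(BJ)/def2-SVP in the gas phase of 51.0 kcal/mol below the complex of the two partners, with 1.49 Å for C1-C2 (bond order 1.13), 1.86 Å for N8-C3 (0.82). The path goes on beyond the point at 77% of that stretch: the energy there is still 59.8 kcal/mol above the minimum at the product end of the path. The calculation gives a reaction energy that comes to -110.8 kcal/mol in electronic energy between the minima at the two ends of the path at B3LYP-D3(BJ)/def2-SVP in the gas phase.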